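`C[N+:5](=[CH2:6])[N-:3]C(=O)C(F)(F)F.C1CC1[CH:2]=[CH2:7]`

The question is what happens to the barrier of this cycloaddition when the cyclopropyl group on C2 is replaced by a methoxymethyl group.

The cyclopropyl member, as drawn, is `C[N+:5](=[CH2:6])[N-:3]C(=O)C(F)(F)F.C1CC1[CH:2]=[CH2:7]>>C[N:5]1[CH2:6][C@H:2](C2CC2)[CH2:7][N:3]1C(=O)C(F)(F)F`. The dipole `[CH2:6]=[N+:5](C)[N-:3]C(=O)C(F)(F)F` is the same in both members: N3 bears the trifluoroacetyl group, N5 bears a methyl group, and C6 is a methylene end. On the alkene, C7 is a bare methylene end and C2 carries the group that varies. The change therefore sits directly on an atom that gains a bond. In the cyclopropyl member the alkene is `[CH2:7]=[CH:2]C1CC1`, with the ring joined straight to C2. In the methoxymethyl member it is `[CH2:7]=[CH:2]COC`, with a saturated carbon between C2 and the oxygen. C6-C2 forms and N3-C7 forms, while C6-N5 drops to a single bond and C2-C7 drops to a single bond.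

The forecaster assumed that the trifluoroacetyl group would pull electron density from the dipole. It reasoned that the cyclopropyl group would donate through its bent ring orbitals and conjugate with the alkene. It expected the oxygen of the methoxymethyl group to exert only a weak inductive withdrawal. That alkene should then behave like a plain terminal alkene. The forecaster concluded that the cyclopropyl alkene would be the better nucleophilic partner. It guessed that the cyclopropyl member would have the lower barrier, and it guessed a size for the gap between the two.

Here the level is ωB97M-V/def2-TZVP//B3LYP-D3(BJ)/def2-SVP in the gas phase, energies are told in electronic energy and a barrier is measured from the separated molecules, save where something else is named. On the ranking of the two members, the blind forecast that the cyclopropyl member would have the lower barrier does not hold: the barrier in electronic energy above the separated molecules at ωB97M-V/def2-TZVP//B3LYP-D3(BJ)/def2-SVP in the gas phase for the cyclopropyl member, 12.5 kcal/mol, is higher than that for the methoxymethyl member, 11.1 kcal/mol. The blind forecast of 2.0 kcal/mol for the gap by which the cyclopropyl member would lie below the other, both barriers taken in electronic energy above the separated molecules at ωB97M-V/def2-TZVP//B3LYP-D3(BJ)/def2-SVP in the gas phase, came out 3.4 kcal/mol too large. With the methoxymethyl group on C2 in place of the cyclopropyl group, the barrier in electronic energy above the separated molecules at ωB97M-V/def2-TZVP//B3LYP-D3(BJ)/def2-SVP in the gas phase of the methoxymethyl member lies 1.4 kcal/mol below that of the cyclopropyl member.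

What do the two transition states look like? Each has the exo shape. The bond to ask about next is C6-C2, at the carbon that carries the varied group, and then N3-C7, at the other alkene carbon. Bond orders are Wiberg bond orders in the IAO basis, at B3LYP-D3(BJ)/def2-SVP. For these two bonds, the two members are about the same in the mean share of their change in bond order that the two forming bonds have made, the share of its change in bond order that C6-C2 has made, the share of its change in bond order that N3-C7 has made and the synchronicity, all at the transition state. On the position along the path, the transition state is early in both members.

Where does the step end? The cyclopropyl member arrives at `CN1C[C@H](C2CC2)CN1C(=O)C(F)(F)F` and the methoxymethyl member at `COC[C@@H]1CN(C)N(C(=O)C(F)(F)F)C1`. Between these products and their starting molecules, the reaction energy in electronic energy between the separate, relaxed molecules of the two sides at ωB97M-V/def2-TZVP//B3LYP-D3(BJ)/def2-SVP in the gas phase for the methoxymethyl member, -47.3 kcal/mol, is lower than that for the cyclopropyl member, -44.8 kcal/mol.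

One further comparison concerns the barriers themselves: the barrier in electronic energy above the separated molecules at B3LYP-D3(BJ)/def2-SVP in the gas phase for the methoxymethyl member, 5.0 kcal/mol, is lower than that for the cyclopropyl member, 6.5 kcal/mol.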